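`O=[N+]([O-])c1cccc([C@H:5]2[CH:7]=[CH:3][CH2:1][S@:8](=O)[O:2]2)c1>>O=[N+]([O-])c1cccc(/[CH:5]=[CH:7]/[CH:3]=[CH2:1])c1.O=[S:8]=[O:2]`

`C[Si](C)(C)C[C@H:5]1[CH:7]=[CH:3][CH2:1][S@:8](=O)[O:2]1>>C[Si](C)(C)C/[CH:5]=[CH:7]/[CH:3]=[CH2:1].O=[S:8]=[O:2]`

The pair shown is made of two reactions of a single class: from left to right as drawn, a retro-hetero-Diels-Alder loss of sulfur dioxide from a sultine to a diene each time.

Notes to self: one thing differs between the two structures, the group on C5. It is a 3-nitrophenyl ring in the 3-nitrophenyl member and a (trimethylsilyl)methyl group in the (trimethylsilyl)methyl member. The left-hand side of each reaction is one molecule, a six-membered ring that runs C5, C7, C3, C1, S8, O2 and back to C5, with a double bond between C3 and C7. The right-hand side of each is two molecules: an open-chain diene with C1 and C5 as its end carbons, and sulfur dioxide, which holds S8 and O2.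

For both members, C1-S8 and C5-O2 break, and the ring is gone. The carbon chain and the sulfur atom share no bond on the right. C1-C3 rises to a double bond, and so does C7-C5. O2-S8 rises to a double bond as well. C3-C7 drops to a single bond.

The changed group sits directly on C5, an atom whose bonds change, on both sides of the arrow. On the left, C5 is the ring carbon bonded to O2; on the right, it is a diene end. The 3-nitrophenyl group joins C5 through a benzene ring carbon, with the nitro group meta to C5. The (trimethylsilyl)methyl group joins C5 through its methylene carbon, which carries the silicon.

Two reaction energies within 1.0 kcal/mol of each other are too close to call; otherwise the more negative one is named as the lower; neither the kind of energy nor the level changes: each number is an electronic reaction energy at B3LYP-D3(BJ)/def2-SVP; reactants and products keep their gas-phase structures, and the solvent model is applied to these in a single-point calculation; for both members the reaction energy is taken between the separate, relaxed molecules of the two sides, right-hand side less left-hand side.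

The 3-nitrophenyl member's reaction energy in the gas phase amounts to 9.3 kcal/mol, the (trimethylsilyl)methyl member's to 14.4 kcal/mol: a difference of 5.1 kcal/mol, and the 3-nitrophenyl member lies lower.

In a conductor-like polarizable continuum model of toluene the 3-nitrophenyl member shows a reaction energy of 9.6 kcal/mol, the (trimethylsilyl)methyl member one of 14.2 kcal/mol; the two differ by 4.6 kcal/mol, with the 3-nitrophenyl member the lower.

On paper, the (trimethylsilyl)methyl member's reaction forwards and the 3-nitrophenyl member's backwards add up to an exchange, whose energy is the (trimethylsilyl)methyl member's reaction energy less the 3-nitrophenyl member's.

The step from the gas phase to the conductor-like model of toluene changes the reaction energy of the 3-nitrophenyl member by +0.3 kcal/mol and that of the (trimethylsilyl)methyl member by -0.2 kcal/mol; the difference reads +5.1 kcal/mol in the gas phase and +4.6 kcal/mol in the conductor-like model of toluene and so changes by 0.5 kcal/mol.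

Within the class (240 counted pairs from 221 reactions), a reaction energy shifts by 0.3 kcal/mol in the median, a difference by 0.2 kcal/mol (sizes only); eight in ten differences change by 0.4 kcal/mol at most; a lower member is named in the gas phase in 132 pairs; in the conductor-like model of toluene that member stays lower in 125, gives way in none, and the call is too close in 7; this pair is part of that count.

For a pair of the class that was not counted, no correction is applied: the difference in the gas phase is taken over in the conductor-like model of toluene, and eight times out of ten that misses by 0.4 kcal/mol or less; of the 132 ranked pairs the ranking survives in 125; one reaction energy alone shifts by 0.3 kcal/mol in the median, more than the 0.2 kcal/mol of a difference but short of double; the counts compare one setting with the other and give no verdict on the continuum model.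

In this pair the difference changes by 0.5 kcal/mol, outside the rule's 0.4 kcal/mol; and the 3-nitrophenyl member keeps the lower reaction energy from the gas phase to the conductor-like model of toluene.

How often such an estimate holds was counted on some computed cases of the class; for further cases it may hold less often.

A basis as small as def2-SVP describes oxidised sulfur poorly. With the geometries unchanged, a better level, ωB97M-V/def2-TZVP, gives gas-phase reaction energies of +6.1 kcal/mol for the 3-nitrophenyl member and +8.3 kcal/mol for the (trimethylsilyl)methyl member.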